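The ring of `Cc1ccc[nH:4][c:7]1=[O:8]` has six atoms, one of them the nitrogen N4, and N4 carries the hydrogen H4. Next to N4 stands C7, the ring carbon that bears O8 as a carbonyl oxygen. On its other side C7 is joined to the ring carbon with the methyl group, which puts that group next to the carbonyl group. The partner is a water molecule, `[OH2:2]`, and its oxygen O2 holds the hydrogen H2.

The reaction as drawn is `Cc1ccc[nH:4][c:7]1=[O:8].[OH2:2]>>Cc1ccc[n:4][c:7]1[OH:8].[OH2:2]`. On the right-hand side the former H4 stands on O2 and the former H2 on O8: the ring carries a hydroxyl group at C7, N4 bears no hydrogen, and a water molecule is the second product. The ring of that product keeps its six atoms and its methyl group on the carbon next to C7. As drawn, from left to right, this step is a tautomerisation by a 1,3-proton shift over one relay molecule.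

Two bonds form, H4-O2 and O8-H2, and two break, H4-N4 and O2-H2. C7-O8 drops to a single bond. O2 is the atom that takes H4 and gives up H2, and O8 is the atom that takes H2.

Two conventions come in here. Here the level is B3LYP-D3(BJ)/ma-def2-SVP (with p functions on hydrogen) in a conductor-like polarizable continuum model of water, energies are told in electronic energy and a barrier is measured from the complex of the two partners, save where something else is named; the geometries were optimised in that medium too. The bond orders are of Wiberg's kind, in the IAO basis and the charges are IAO charges.

Look at H4 on N4 and H2 on O2, and at the oxygens O2 and O8 that are to take them: the point at 7% of the stretch of the path in which the bonds change has an electronic energy at B3LYP-D3(BJ)/ma-def2-SVP (with p functions on hydrogen) in a conductor-like polarizable continuum model of water of 1.9 kcal/mol above the complex of the two partners, with 1.73 Å for H4-O2 (bond order 0.10), 1.64 Å for O8-H2 (0.15), 1.03 Å for H4-N4 (0.78), 1.00 Å for O2-H2 (0.72).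

Where on the path does the transition state lie? The transition state comes at 55% of the stretch of the path in which the bonds change.

How high does the energy stand at that saddle point? The calculation gives a barrier that comes to 15.5 kcal/mol in electronic energy above the complex of the two partners at B3LYP-D3(BJ)/ma-def2-SVP (with p functions on hydrogen) in a conductor-like polarizable continuum model of water. Beside it stands a barrier that comes to 16.8 kcal/mol in electronic energy above the complex of the two partners at ωB97M-V/def2-TZVP//B3LYP-D3(BJ)/ma-def2-SVP (with p functions on hydrogen) in a conductor-like polarizable continuum model of water.

How far have the four forming and breaking bonds come at the transition state? At the transition state the four forming and breaking bonds stand, on average, at 56% of their change in bond order; under 40% counts as early and over 60% as late, so it is central; the per cent of the stretch measures something else, the place on the way.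

Back at H4 and H2, the point at 55% of the stretch of the path in which the bonds change has an electronic energy at B3LYP-D3(BJ)/ma-def2-SVP (with p functions on hydrogen) in a conductor-like polarizable continuum model of water of 15.5 kcal/mol above the complex of the two partners, with 1.33 Å for H4-O2 (bond order 0.34), 1.09 Å for O8-H2 (0.57), 1.20 Å for H4-N4 (0.54), 1.41 Å for O2-H2 (0.31). At 55% of that stretch the path is not yet at its end: the energy there lies 9.6 kcal/mol above the minimum at the product end of the path. The step has a reaction energy that comes to 5.9 kcal/mol in electronic energy between the minima at the two ends of the path at B3LYP-D3(BJ)/ma-def2-SVP (with p functions on hydrogen) in a conductor-like polarizable continuum model of water.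

Do the bonds change together or one after the other? Along the path O8-H2 and O2-H2 change together. For H2, O8-H2 is half changed at 46% of the stretch of the path in which the bonds change, and O2-H2 is half changed at 47% of that stretch. For H4, H4-O2 is half changed at 57% of that stretch, and H4-N4 is half changed at 58% of that stretch.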